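Let us begin with what we can read off the board. Both reactants are six-membered lactones, `COc1cccc([C:3]2=[C:2](C(F)(F)F)[CH2:9][O:7][C:1](=O)[CH2:4]2)c1` and `N#CC[C:3]1=[C:2](C(F)(F)F)[CH2:9][O:7][C:1](=O)[CH2:4]1`. In each ring, C1 is the carbonyl carbon, bonded to O7 and to the methylene C4. O7 is bonded to the methylene C9, and C9 is bonded to C2, which bears the trifluoromethyl group. C2 is double-bonded to C3, and C3 is bonded to C4. The one thing we vary is the group on C3: a 3-methoxyphenyl group in one member, a cyanomethyl group in the other.

We write the step out for the 3-methoxyphenyl member as `COc1cccc([C:3]2=[C:2](C(F)(F)F)[CH2:9][O:7][C:1](=O)[CH2:4]2)c1>>COc1cccc([C:3]([C:2](C(F)(F)F)=[CH2:9])=[CH2:4])c1.O=[C:1]=[O:7]`. Carbon dioxide leaves and a diene stays behind. C4-C1 and C9-O7 break, C4-C3, C2-C9 and O7-C1 rise to double bonds, and C3-C2 drops to a single bond. So our group sits on a reacting atom, directly next to C4.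

The forecaster pictured C3 as the hinge for the electron density of the breaking C4-C1 bond. It reasoned that a group able to spread that density would favour the transition state over the reactant. The aryl ring should conjugate with the developing diene at C3 and C4. The forecaster judged that the meta methoxy group would add nothing unfavourable. To the forecaster, a cyanomethyl group could not conjugate with C3, and its inductive pull should slightly disfavour that transition state. The forecaster expected the 3-methoxyphenyl member to have the lower barrier, and it guessed the size of the gap.

Barriers are counted from the reactant at its lowest located minimum; unless something else is named they are given in electronic energy, in the gas phase, at ωB97M-V/def2-TZVP//B3LYP-D3(BJ)/def2-SVP. The blind forecast that the 3-methoxyphenyl member would have the lower barrier holds: the barrier in electronic energy above the reactant at its lowest located minimum at ωB97M-V/def2-TZVP//B3LYP-D3(BJ)/def2-SVP in the gas phase for the 3-methoxyphenyl member, 43.1 kcal/mol, is lower than that for the cyanomethyl member, 45.6 kcal/mol. Now the gap. The blind forecast of 1.5 kcal/mol for the gap by which the 3-methoxyphenyl member would lie below the other, both barriers taken in electronic energy above the reactant at its lowest located minimum at ωB97M-V/def2-TZVP//B3LYP-D3(BJ)/def2-SVP in the gas phase, came out 1.0 kcal/mol too small, which counts as a hit. Going from one member to the other, the barrier in electronic energy above the reactant at its lowest located minimum at ωB97M-V/def2-TZVP//B3LYP-D3(BJ)/def2-SVP in the gas phase of the 3-methoxyphenyl member lies 2.5 kcal/mol below that of the cyanomethyl member.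

Let us look inside each transition state. By bond order is meant the Wiberg bond order in the IAO basis, by charge the IAO charge, at B3LYP-D3(BJ)/def2-SVP. We ask about the bond at C4, next to our group, and about the other breaking bond across the ring. At the transition state of the 3-methoxyphenyl member, C9-O7 is further along than C4-C1, and at the transition state of the cyanomethyl member, C9-O7 is further along than C4-C1. How evenly do the bonds change? The synchronicity at the transition state of the 3-methoxyphenyl member, 0.63, is smaller than that at the transition state of the cyanomethyl member, 0.78. The two members are about the same in the mean share of their change in bond order that the two breaking bonds have made, the charge on C4, the charge on C9 and the charge on C1, all at the transition state.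

Now the oxygen that departs with C1. The charge on O7 at the transition state of the cyanomethyl member, -0.41 e, is more positive than that at the transition state of the 3-methoxyphenyl member, -0.44 e. Where on the path do these saddle points sit? The transition state is central in both members. And where does the step end? The reaction energy in electronic energy between the separate, relaxed molecules of the two sides at ωB97M-V/def2-TZVP//B3LYP-D3(BJ)/def2-SVP in the gas phase for the 3-methoxyphenyl member, 1.6 kcal/mol, is higher than that for the cyanomethyl member, 0.3 kcal/mol. Back to the barriers, now in the energies of the geometry calculation: the barrier in electronic energy above the reactant at its lowest located minimum at B3LYP-D3(BJ)/def2-SVP in the gas phase for the cyanomethyl member, 40.3 kcal/mol, is higher than that for the 3-methoxyphenyl member, 37.4 kcal/mol.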